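The 3-nitrophenyl member: `[F:5][C:6][F:3].O=[N+]([O-])c1cccc([C:7]#[C:8]c2ccccc2)c1>>O=[N+]([O-])c1cccc([C:7]2=[C:8](c3ccccc3)[C:6]2([F:5])[F:3])c1`. The phenoxy member: `[F:5][C:6][F:3].c1ccc(O[C:7]#[C:8]c2ccccc2)cc1>>c1ccc(O[C:7]2=[C:8](c3ccccc3)[C:6]2([F:5])[F:3])cc1`. One class holds both reactions shown: taken from left to right as drawn, either one is an addition of a singlet carbene to an alkyne (a cyclopropene forms).

In both reactions the left-hand side holds two separate molecules: the carbene, whose carbon C6 bears the fluorine atoms F5 and F3, and an alkyne with the carbons C7 and C8 and a phenyl ring on C8. In both, the right-hand side is one molecule, a cyclopropene whose three-membered ring consists of C6, C7 and C8, with F5 and F3 on C6. The right-hand side has two bonds that the left-hand side lacks, C6-C7 and C6-C8. No bond is gone: C7-C8, drawn triple on the left-hand side, is drawn double on the right-hand side.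

The one group that is changed is the group on C7. On each side of each reaction it stands directly on an atom whose bonds change: on an alkyne carbon on the left-hand side, on a ring carbon of the cyclopropene on the right-hand side. In the 3-nitrophenyl member, C7 carries a benzene ring through one of its carbons, and the nitro group stands further off, meta to that carbon. In the phenoxy member, C7 carries an oxygen atom, and a second phenyl ring stands further off, on that oxygen.

Only the medium changes; the reaction energies stay electronic and at B3LYP-D3(BJ)/def2-SVP; in the solvent model no structure is relaxed again: reactants and products stand as optimised in the gas phase; two reaction energies within 1.0 kcal/mol of each other are too close to call; otherwise the more negative one is named as the lower; both reaction energies are defined alike: the difference between the separate, relaxed molecules of the two sides, with the left-hand side subtracted. The reaction energies in the gas phase are -57.5 kcal/mol (the 3-nitrophenyl member) and -64.6 kcal/mol (the phenoxy member); the two differ by 7.1 kcal/mol, with the phenoxy member the lower. The 3-nitrophenyl member's reaction energy in a conductor-like polarizable continuum model of acetonitrile amounts to -57.9 kcal/mol, the phenoxy member's to -64.0 kcal/mol, so that the phenoxy member lies 6.1 kcal/mol lower. The phenoxy member's reaction energy less the 3-nitrophenyl member's equals the energy of an exchange on paper, in which the phenoxy member's reaction runs forwards and the 3-nitrophenyl member's backwards. Putting the conductor-like model of acetonitrile in place of the gas phase shifts the 3-nitrophenyl member's reaction energy by -0.4 kcal/mol and the phenoxy member's by +0.6 kcal/mol; with its sign, the difference is -7.1 kcal/mol before and -6.1 kcal/mol after the change, 1.0 kcal/mol apart. Within the class (249 counted pairs from 147 reactions), the median sizes are 0.4 kcal/mol for the shift of a reaction energy and 0.3 kcal/mol for the change of a difference; in eight pairs out of ten the change stays at 0.8 kcal/mol or less; a lower member is named in the gas phase in 101 pairs; in the conductor-like model of acetonitrile that member stays lower in 77, gives way in none, and the call is too close in 24; this pair was itself counted for the class. In the case of one more pair from this class, carry the difference in the gas phase over unchanged; eight times out of ten the difference in the conductor-like model of acetonitrile lies within 0.8 kcal/mol of that; in 77 of the 101 ranked pairs the lower member stays the same; for a single reaction energy the median shift is 0.4 kcal/mol: above a difference's 0.3 kcal/mol, yet under twice that; the 0.8 kcal/mol reflects how the differences scatter, not how accurate the continuum model is. The rule, applied to this pair, misses by 1.0 kcal/mol, outside the 0.8 kcal/mol allowed; the ranking is the same both times: the phenoxy member lies lower in the gas phase and in the conductor-like model of acetonitrile.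

How often such an estimate holds was counted on some computed cases of the class; for further cases it may hold less often.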